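`CN(C)C(=O)[C:1]1=[C:8](Cl)[CH2:6][O:9][C:7](=O)[CH2:5]1`

Let us start with what stands on the board. The ring of the reactant has six atoms, and one of them is an oxygen. C1 carries the dimethylamide group and is doubly bonded to C8, and C8 carries the chlorine. Next to C8 sits the methylene carbon C6, which is bonded to the ring oxygen O9. O9 is bonded to the carbonyl carbon C7, and C7 is joined through a second methylene carbon, C5, back to C1. So the two methylene carbons stand one on each side of the double bond, and each of them is tied to one end of the ester group. Here is the step as drawn: `CN(C)C(=O)[C:1]1=[C:8](Cl)[CH2:6][O:9][C:7](=O)[CH2:5]1>>CN(C)C(=O)[C:1]([C:8](Cl)=[CH2:6])=[CH2:5].O=[C:7]=[O:9]`. The step drawn here, read from left to right, is a retro-hetero-Diels-Alder loss of carbon dioxide from a 3,6-dihydro-2-pyranone to a diene.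

Which bonds have to change? Comparing the two sides, C5-C7 breaks and C6-O9 breaks. C5-C1 rises to a double bond, C8-C6 rises to a double bond, and O9-C7 rises to a double bond. C1-C8 drops to a single bond. On the right of the arrow we have a diene carrying the amide and the chlorine, along with carbon dioxide.

What should we look for before we see any numbers? From the structures one would expect a symmetry-allowed fragmentation in one concerted event, with a single transition state and no intermediate on the way. The forecaster reasoned that C6-O9 should be helped in stretching by its allylic position. It argued that O9 could take up negative charge while C6 would take on cationic character with help from the chlorine lone pairs, though it was probably mistaken about that help, since the chlorine sits on C8, the middle carbon of the allyl unit, where it cannot share the positive charge by resonance. Breaking C5-C7 would instead put charge on C5, which should be less able to bear it despite some help from the amide group. The forecaster concluded that C6-O9 would change before C5-C7 within that one event. The forecaster judged that the two ends of the path would lie close in electronic energy, and it expected a central transition state. The forecaster reasoned that the barrier would come from the cost of breaking the sigma bonds against the formation of pi bonds, and it guessed a figure for its height.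

Now we walk the path from the reactant end to the product end, and two conventions go on the board. Barriers are counted from the minimum at the reactant end of the path; unless something else is named they are given in electronic energy, in the gas phase, at B3LYP-D3(BJ)/def2-SVP. By bond order is meant the Wiberg bond order in the IAO basis.

Where does the transition state lie? The transition state lies at 53% of the stretch of the path in which the bonds change. Our eyes go to the two bonds that break: at 53% of the stretch of the path in which the bonds change the electronic energy at B3LYP-D3(BJ)/def2-SVP in the gas phase is 44.3 kcal/mol above the minimum at the reactant end of the path, with C5-C7 at 1.79 Å (bond order 0.59), C6-O9 at 2.15 Å (0.30).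

How high is that climb? The calculation gives a barrier in electronic energy above the minimum at the reactant end of the path at B3LYP-D3(BJ)/def2-SVP in the gas phase that comes to 44.3 kcal/mol. Beside it stands a barrier in electronic energy above the minimum at the reactant end of the path at ωB97M-V/def2-TZVP//B3LYP-D3(BJ)/def2-SVP in the gas phase that comes to 50.3 kcal/mol. As for the height, the blind forecast of 43.0 kcal/mol for the barrier in electronic energy above the minimum at the reactant end of the path at B3LYP-D3(BJ)/def2-SVP in the gas phase was 1.3 kcal/mol too low, which counts as a hit. The blind forecast that the transition state would be central holds: judged by how far the bond changes have come, the transition state is central.

And how many events do we see between the two ends? For the shape of the path, the forecast that the path would run in one stage holds: the path has a single stage.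

Do the two bonds change together or one after the other? Taking the carbon-oxygen bond, C6-O9 is half changed at 43% of the stretch of the path in which the bonds change. For the carbon-carbon bond, C5-C7 is half changed at 59% of that stretch. The blind forecast that C6-O9 would change before C5-C7 along the path holds: along the path C5-C7 lags behind C6-O9.

We return to the two bonds beyond the saddle point: at 98% of the stretch of the path in which the bonds change the electronic energy at B3LYP-D3(BJ)/def2-SVP in the gas phase is 21.2 kcal/mol above the minimum at the reactant end of the path, with C5-C7 at 2.34 Å (bond order 0.08), C6-O9 at 2.43 Å (0.03). At 98% of that stretch the path is not yet at its end: the energy there lies 22.0 kcal/mol above the minimum at the product end of the path. The calculation finds a -0.8 kcal/mol reaction energy in electronic energy between the minima at the two ends of the path at B3LYP-D3(BJ)/def2-SVP in the gas phase.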